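Start with what is drawn, and ask what it commits us to. The first molecule is the nitrone `C[C:5]1=[N+:9]([O-:8])CCC1`, a five-membered ring in which C5 carries a methyl group and is double-bonded to N9. N9 carries O8 and bears the formal positive charge, O8 the formal negative one, and three methylene groups close the ring back to C5. The second molecule is the trans alkene `C/[CH:7]=[CH:6]/C`, with one methyl group on each of the alkene carbons C6 and C7.

What has to happen to these two? The reaction as drawn is `C[C:5]1=[N+:9]([O-:8])CCC1.C/[CH:7]=[CH:6]/C>>C[C@@:5]12CCC[N:9]1[O:8][C@H:6](C)[C@H:7]2C`. C5-C7 forms and O8-C6 forms, which closes a new five-membered ring of C5, C7, C6, O8 and N9. In the same step C5-N9 drops to a single bond and C7-C6 drops to a single bond. The new ring shares C5-N9 with the old one. C5 ends up with four neighbours that are all carbon or nitrogen: its methyl group, the ring methylene, N9 and C7.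

Is there one product or two? Two paths start from the same molecules and make the same two bonds, so the bonds alone cannot tell them apart. Path 1 ends at `C[C@@H:7]1[C@@H:6](C)[O:8][N:9]2CCC[C@:5]12C` and path 2 at `C[C@@H:7]1[C@@H:6](C)[O:8][N:9]2CCC[C@@:5]12C`. The two drawings have C6 and C7 alike and differ in the configuration at C5.

What, from the structures alone, should separate the two barriers? The forecaster expected the ring methylene next to C5 to be the more troublesome neighbour. It reasoned that this methylene could not swing away. It reasoned that the methyl on C5 could rotate to stagger against an approaching group. The forecaster pictured the methyl on C7 in close contact with that methylene on path 1. On path 2 the penalty would fall on the methyl on C6 and would be a more distant contact across the oxygen. The forecaster expected that path 2 would have the lower barrier. It guessed a figure for the gap as well.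

One convention comes first: unless the sentence names something else, read every energy as electronic energy at ωB97M-V/def2-TZVP on geometries from B3LYP-D3(BJ)/def2-SVP in the gas phase and every barrier as measured from the separated molecules. On the ordering of the two barriers, the blind forecast that path 2 would have the lower barrier does not hold: the barrier in electronic energy above the separated molecules at ωB97M-V/def2-TZVP//B3LYP-D3(BJ)/def2-SVP in the gas phase on path 2, 20.0 kcal/mol, is higher than that on path 1, 16.9 kcal/mol. The blind forecast of 1.2 kcal/mol for the gap by which path 2 would lie below the other, both barriers taken in electronic energy above the separated molecules at ωB97M-V/def2-TZVP//B3LYP-D3(BJ)/def2-SVP in the gas phase, came out 4.3 kcal/mol too large.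

A careful reader still wants to know three things: how far apart the saddle points lie, how the two products compare, and how the forming bonds stand at each saddle point.

How far apart are the two? In the calculation, the barrier in electronic energy above the separated molecules at ωB97M-V/def2-TZVP//B3LYP-D3(BJ)/def2-SVP in the gas phase of path 2 lies 3.1 kcal/mol above that of path 1. Path 1 is favoured over path 2, of the paths computed.

Could the products themselves carry the difference? The place to look is the product side of each path. The reaction energy in electronic energy between the separate, relaxed molecules of the two sides at ωB97M-V/def2-TZVP//B3LYP-D3(BJ)/def2-SVP in the gas phase on path 1, -30.2 kcal/mol, and that on path 2, -30.6 kcal/mol, are about the same.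

What of the transition states themselves? In both, the five reacting atoms C5, N9, O8, C6 and C7 form a ring. The tool for the next question comes first: by bond order is meant the Wiberg bond order in the IAO basis, at B3LYP-D3(BJ)/def2-SVP. Does one of the two forming bonds get there sooner than the other? C5-C7 and O8-C6 are about equally far along at the transition state of path 1. At the transition state of path 2, C5-C7 and O8-C6 are about equally far along. Set side by side, the two paths are about the same in the mean share of their change in bond order that the two forming bonds have made, the share of its change in bond order that C5-C7 has made, the share of its change in bond order that O8-C6 has made and the synchronicity, all at the transition state.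

And at the level that supplied the geometries? There, the barrier in electronic energy above the separated molecules at B3LYP-D3(BJ)/def2-SVP in the gas phase on path 2, 14.6 kcal/mol, is higher than that on path 1, 12.1 kcal/mol.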